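Bonds to make and break, named by atom label, come straight off the drawing: `C/[N:6]=[C:2](\C)[O:5][C:7](=O)c1ccco1>>C[N:6]([C:2](C)=[O:5])[C:7](=O)c1ccco1`. As drawn, from left to right, this step is a Mumm rearrangement. N6-C7 forms and O5-C7 breaks, and these are the two bonds to keep in view. On the left stands an open-chain isoimide. Its C2 is double-bonded to N6 and single-bonded to O5, and O5 bridges C2 and C7, the carbonyl carbon of a furoyl group. The drawing fixes the geometry at C2-N6: the methyl group on N6 and the methyl group on C2 are cis, which places O5 trans to the methyl group on N6. On the right stands an imide, with N6 as its central nitrogen, bonded to the carbonyl carbons C2 and C7. C2 is now the carbonyl carbon of an acetyl group. C2-O5 rises to a double bond and C2-N6 drops to a single bond. N6 is two-coordinate on the left and three-coordinate on the right, while O5 goes from a bridging oxygen to a terminal carbonyl oxygen. The two changing bonds share C7, and the chain O5, C2, N6 spans the two atoms that C7 is bonded to on either side. Neither molecule carries a formal charge.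

The class is one in which one molecule becomes another; a single level serves throughout, B3LYP-D3(BJ)/def2-SVP in the gas phase, for geometries and harmonic frequencies too; both reaction energies are taken between the reactant and the product, each at its lowest located minimum, the reactant side's energy being taken off the product side's; 298.15 K, every species an ideal gas at 1 atm. In electronic energy the reaction energy is -18.6 kcal/mol, in free energy -16.8 kcal/mol: this step's correction comes to +1.8 kcal/mol. The entropy term alone comes to +1.1 kcal/mol: as many molecules leave as entered, and what changes is mostly vibration; the rest of the correction, +0.7 kcal/mol, is zero-point energy and thermal enthalpy. Class aside, over 14,077 computed steps in which one molecule becomes another, none larger than 26 non-hydrogen atoms, the median correction is 0.0 kcal/mol, four in five from -1.7 kcal/mol to +2.8 kcal/mol; for any such step of a class not counted here the electronic reaction energy stands as the estimate; margin 2.8 kcal/mol. Among 147 counted steps of this class the median correction is +1.7 kcal/mol; +1.0 kcal/mol to +2.3 kcal/mol holds four in five; this step lies inside that range. On a further step of the class the estimate of the reaction energy in free energy is its electronic reaction energy plus 1.7 kcal/mol, give or take 0.7 kcal/mol, as far as that range reaches from the median; neither margin says how accurate a reaction energy is at this level: each measures the spread of the correction. This step by the coarser rule: -18.6 kcal/mol unchanged, against -16.8 kcal/mol from the calculation, a gap of 1.8 kcal/mol, inside that rule's margin of 2.8 kcal/mol. The class's rule yields -18.6 kcal/mol plus 1.7 kcal/mol, that is -16.9 kcal/mol, and leaves 0.1 kcal/mol to the computed -16.8 kcal/mol: inside the class's margin of 0.7 kcal/mol; on this step the class's rule is the closer of the two.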